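What sits on the reacting atoms? Look at the reaction as drawn: `COC(=O)[C:1](C)=[N+:3]=[N-:2].CC(=O)OCC[C:6]#[CH:7]>>COC(=O)[C@:1]1(C)[N:3]=[N:2][CH:7]=[C:6]1CCOC(C)=O`. In the diazo compound, C1 carries a methyl group and the ester group and is bonded to N3, and N2 stands at the end of the chain. In the alkyne, C7 carries a hydrogen and C6 carries a two-carbon chain. C1 joins C6 and N2 joins C7, closing a ring of five atoms.

What is the one change? Here is the other alkyne: `[CH:7]#[C:6]CCOC`. Its chain ends in a methoxy oxygen where the alkyne above has an acetoxy oxygen. These are the methoxymethyl member and the acetoxymethyl member. You can see that the change sits on no reacting atom and on no neighbour of one: two saturated carbons separate the oxygen from C6.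

From the structures one would expect the pull of either oxygen to reach the alkyne weakly across those two carbons. The forecaster reasoned that the acetoxy group would withdraw somewhat more and would make the alkyne a marginally better partner for N2. The forecaster thought that the carbonyl oxygen of the acetoxy group might also make a weak contact with the dipole. The forecaster concluded that the acetoxymethyl member should have a slightly lower barrier and that the two barriers should be effectively the same.

Unless the sentence names something else, read every energy as electronic energy at ωB97M-V/def2-TZVP on geometries from B3LYP-D3(BJ)/def2-SVP in the gas phase and every barrier as measured from the separated molecules. The blind forecast that the two barriers would come out about the same does not hold: the barrier in electronic energy above the separated molecules at ωB97M-V/def2-TZVP//B3LYP-D3(BJ)/def2-SVP in the gas phase for the acetoxymethyl member, 17.5 kcal/mol, is lower than that for the methoxymethyl member, 18.7 kcal/mol. As for the size of the gap, the blind forecast of 0.3 kcal/mol for the gap between the two barriers in electronic energy above the separated molecules at ωB97M-V/def2-TZVP//B3LYP-D3(BJ)/def2-SVP in the gas phase came out 0.9 kcal/mol too small. In the calculation, the barrier in electronic energy above the separated molecules at ωB97M-V/def2-TZVP//B3LYP-D3(BJ)/def2-SVP in the gas phase of the methoxymethyl member lies 1.2 kcal/mol above that of the acetoxymethyl member.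

Now turn to the transition states. The chain stands on C6. The next bond to ask about is C1-C6, and then N2-C7. The bond orders are of Wiberg's kind, in the IAO basis, at B3LYP-D3(BJ)/def2-SVP. The two members are about the same in the C1-C6 distance, the N2-C7 distance, the share of its change in bond order that C1-C6 has made and the share of its change in bond order that N2-C7 has made, all at the transition state. How evenly do the two new bonds grow? N2-C7 and C1-C6 are about equally far along at the transition state of the acetoxymethyl member, and at the transition state of the methoxymethyl member, N2-C7 and C1-C6 are about equally far along. Where on the path does the saddle point stand? The transition state is early in both members.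

Where does the step end? Each member closes its ring, here `COCCC1=CN=N[C@]1(C)C(=O)OC` for the methoxymethyl member. The reaction energy in electronic energy between the separate, relaxed molecules of the two sides at ωB97M-V/def2-TZVP//B3LYP-D3(BJ)/def2-SVP in the gas phase for the acetoxymethyl member, -51.5 kcal/mol, and that for the methoxymethyl member, -50.5 kcal/mol, are about the same.

One comparison remains for you to set beside the gap you saw above. The barrier in electronic energy above the separated molecules at B3LYP-D3(BJ)/def2-SVP in the gas phase for the acetoxymethyl member, 12.0 kcal/mol, and that for the methoxymethyl member, 13.0 kcal/mol, are about the same.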